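At the reactant end of the path stands `[H]/N=[C:8](\C)[C:1](N)(C(N)=O)/[C-:5]=[O+:4]/[H]`. C1 is a carbon with four substituents: an amino group, a primary amide group, the imine carbon C8 with its methyl group, and C5. C5 is drawn with a negative formal charge and a double bond to O4, which carries a hydrogen and a positive formal charge. C5 has only two neighbours, C1 and O4.

The product end is `[H]/N=[C:8](C)/[C:5]([OH:4])=[C:1](/N)C(N)=O`. There C8 is attached to C5, and C1 keeps only the amino group, the amide group and C5. The imine group has moved from one carbon to its neighbour. Two bonds carry this shift: C5-C8 forms and C1-C8 breaks. In the drawn structures C5-O4 drops to a single bond, leaving a hydroxyl group on C5, and C5-C1 rises to a double bond. C1, C5 and C8 are the three atoms that make up the ring of the transition state.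

What is open? Where on the path does the transition state lie? How long are the two bonds to C8 there, and how high is the energy? Where does each of the two bonds reach the midpoint of its change? And where does the molecule end up in energy once C8 has arrived on C5?

Two conventions come ahead of the numbers. Throughout, by bond order is meant the Wiberg bond order in the IAO basis, by charge the IAO charge. Also, energies are given in electronic energy at B3LYP-D3(BJ)/def2-SVP in the gas phase, unless something else is named, and a barrier is counted from the minimum at the reactant end of the path.

The place to look is C8, held between C1 and C5. According to the calculation, the transition state lies at 37% of the stretch of the path in which the bonds change, and judged by how far the bond changes have come, the transition state is early.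

How do the two bonds to C8 stand at that point? The calculation gives that at 37% of the stretch of the path in which the bonds change the electronic energy at B3LYP-D3(BJ)/def2-SVP in the gas phase is 11.2 kcal/mol above the minimum at the reactant end of the path, with C5-C8 at 2.00 Å (bond order 0.36), C1-C8 at 1.84 Å (0.52).

How high is the climb, then? On the path itself the calculation gives a barrier in electronic energy above the minimum at the reactant end of the path at B3LYP-D3(BJ)/def2-SVP in the gas phase that comes to 11.2 kcal/mol. On the same geometries the second level of theory gives a barrier in electronic energy above the minimum at the reactant end of the path at ωB97M-V/def2-TZVP//B3LYP-D3(BJ)/def2-SVP in the gas phase that comes to 12.1 kcal/mol.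

Does the shift take place in one go, or is there a pause along the way? In the calculation, the path has a single stage.

Where does each bond to C8 pass the midpoint of its change? The calculation gives that C1-C8 reaches half of its change at 40% of the stretch of the path in which the bonds change. It also gives that C5-C8 reaches half of its change at 45% of that stretch.

What remains is the product end, where the thing to look at is C8 on its new carbon and its distance from the old one. The calculation gives that at 99% of the stretch of the path in which the bonds change the electronic energy at B3LYP-D3(BJ)/def2-SVP in the gas phase is -25.4 kcal/mol above the minimum at the reactant end of the path, with C5-C8 at 1.51 Å (bond order 1.01), C1-C8 at 2.29 Å (0.05).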